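`CC(=O)OC[C:5]1=[CH:1][C@@H:3](C)[N:8]=[N:4][CH2:7]1`

As someone who would have to make this ring, I read the drawing before anything else. The reactant ring has six members. C3 carries a methyl group and is bonded to N8. C7 is a ring methylene bonded to N4. N8 and N4 are joined by a double bond, and neither carries any group beyond its ring bonds. C5 stands next to C7 and carries the side chain with the ester group. C1, a ring carbon with one hydrogen, sits between C5 and C3 and is double-bonded to C5. The reaction as drawn is `CC(=O)OC[C:5]1=[CH:1][C@@H:3](C)[N:8]=[N:4][CH2:7]1>>CC(=O)OC[C:5](/[CH:1]=[CH:3]/C)=[CH2:7].[N:8]#[N:4]`. The step drawn here, read from left to right, is a retro-Diels-Alder loss of dinitrogen from a 3,6-dihydropyridazine to a diene.

Holding the two sides against each other, C3-N8 and C7-N4 break, and N8 and N4 leave as dinitrogen. C3-C1 and C5-C7 rise to double bonds and N8-N4 to a triple bond, while C1-C5 drops to a single bond. C3 is a stereocentre on the left of the arrow. On the right it is an alkene carbon, with its methyl group and C5 drawn on opposite sides of the double bond to C1. The ester group stands on neither list of bonds that change.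

From the structures alone the forecaster pictured one transition state, with both carbon-nitrogen bonds stretching at once and no intermediate on the way. It reasoned that losing dinitrogen should release a great deal of energy. The forecaster concluded that this driving force should place the transition state early. It guessed a figure for the barrier as well. The forecaster argued that the stability of dinitrogen should keep that barrier under the one for an all-carbon counterpart. The forecaster reasoned that C3-N8, the bond to the carbon with the methyl group, should be the weaker of the two. It reasoned that the methyl group should also support partial radical character at C3, so C3-N8 should lengthen ahead of C7-N4.

Now to the calculation. The level is B3LYP-D3(BJ)/def2-SVP in the gas phase and the energies are given in electronic energy, unless something else is named; a barrier is counted from the minimum at the reactant end of the path. The bond orders are of Wiberg's kind, in the IAO basis. The things to watch along the path are the two carbon-nitrogen bonds, the links that tie the nitrogen pair into the ring. The place to begin is the foot of the climb.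

3% into the stretch of the path in which the bonds change, the electronic energy at B3LYP-D3(BJ)/def2-SVP in the gas phase stands at 2.8 kcal/mol above the minimum at the reactant end of the path; C3-N8 is 1.62 Å long (bond order 0.84), C7-N4 is 1.56 Å long (0.89).

From that foot, the next thing to look for is the top of the climb. Where on the path does it lie? The transition state comes at 27% of the stretch of the path in which the bonds change. The blind forecast that the transition state would be early holds: judged by how far the bond changes have come, the transition state is early.

How high is that top? The climb comes out as an 8.7 kcal/mol barrier in electronic energy above the minimum at the reactant end of the path at B3LYP-D3(BJ)/def2-SVP in the gas phase, and beside it stands a 12.2 kcal/mol barrier in electronic energy above the minimum at the reactant end of the path at ωB97M-V/def2-TZVP//B3LYP-D3(BJ)/def2-SVP in the gas phase. The blind forecast of 28.0 kcal/mol for the barrier in electronic energy above the minimum at the reactant end of the path at B3LYP-D3(BJ)/def2-SVP in the gas phase was 19.3 kcal/mol too high.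

How many stages does the reader have to follow between the two ends? The blind forecast that the path would run in one stage holds: the path has a single stage.

That leaves the two links themselves. Do they go together, or one after the other? The useful mark for each is the place where it has gone through the middle of its change. C3-N8 is half changed at 33% of the stretch of the path in which the bonds change, and C7-N4 is half changed at 36% of that stretch. The blind forecast that C3-N8 would change before C7-N4 along the path stays open: the calculation does not settle it.

The last place to stop lies on the far side of the top, and the same two links are again the things to read there, with the energy beside them.

51% into the stretch of the path in which the bonds change, the electronic energy at B3LYP-D3(BJ)/def2-SVP in the gas phase stands at 0.1 kcal/mol above the minimum at the reactant end of the path; C3-N8 is 2.10 Å long (bond order 0.24), C7-N4 is 2.05 Å long (0.28).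

The point at 51% of that stretch is not the path's end: its energy stands 32.8 kcal/mol above the minimum at the product end of the path.

For the step as drawn, the calculation gives a reaction energy of -32.7 kcal/mol in electronic energy between the minima at the two ends of the path at B3LYP-D3(BJ)/def2-SVP in the gas phase.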